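The groups on and next to the reacting atoms can be read from the drawing of the step: `CCOC(=O)[CH2:1][C:7](C)(C)[Se@:8](C)=[O:9]>>CCOC(=O)[CH:1]=[C:7](C)C.C[Se:8][OH:9]`. As drawn, from left to right, this step is a selenoxide syn elimination.

The single reactant is an ethyl ester whose carbonyl carbon is attached to C1. C1 is a methylene carbon: it bears that carbonyl carbon, C7, H1 and one further hydrogen. C7 bears two methyl groups besides C1 and Se8. Se8 bears a methyl group, C7 and O9, the oxygen being drawn with a double bond to selenium, and the selenium is drawn as a stereocentre. The product side holds two molecules. The first, `CCOC(=O)[CH:1]=[C:7](C)C`, is an unsaturated ethyl ester, with the ester group and one hydrogen on C1 and two methyl groups on C7. The second, `C[Se:8][OH:9]`, is methaneselenenic acid, in which selenium carries a methyl group and O9, and O9 carries the former H1. One bond is new on the product side: H1-O9 forms. Two are gone: C1-H1 breaks, and C7-Se8 breaks. H1 passes from C1 to O9, and C1-C7, drawn single in the reactant, rises to a double bond. The selenium-oxygen bond, drawn double in the reactant, is drawn single in the acid.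

A reaction energy is the difference between the separate, relaxed molecules of the two sides; the energies are electronic, in the gas phase; the two levels differ in how the energy is computed, not in the structures: the geometries are those of B3LYP-D3(BJ)/def2-SVP. From B3LYP/def2-SVP to B3LYP-D3(BJ)/def2-SVP this step's reaction energy goes from -11.9 kcal/mol to -1.1 kcal/mol, a shift of +10.8 kcal/mol. Within the class, over 99 counted steps, shifts run from +6.4 kcal/mol to +11.7 kcal/mol in eight cases of ten, with a median of +8.2 kcal/mol; this step, one of those counted, lies inside that span. With a further step of this class in hand, its reaction energy at B3LYP/def2-SVP plus 8.2 kcal/mol stands for the one at B3LYP-D3(BJ)/def2-SVP, with a margin of 3.5 kcal/mol (how far that span reaches from its median); the margin tells how well the one level can stand in for the other in this class, not how accurate either is. On this step: -11.9 kcal/mol plus 8.2 kcal/mol gives -3.7 kcal/mol; the value computed at B3LYP-D3(BJ)/def2-SVP is -1.1 kcal/mol, 2.6 kcal/mol away, inside the margin.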